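`C[C:1]([O:5][C@@H:7](C(F)F)[CH:9]=[CH2:2])=[CH2:4]`

The ring of six atoms in which the bonds change, a chair at the transition state, runs through C1, O5, C7, C9, C2 and C4 in the step `C[C:1]([O:5][C@@H:7](C(F)F)[CH:9]=[CH2:2])=[CH2:4]>>C[C:1](=[O:5])[CH2:4][CH2:2]/[CH:9]=[CH:7]/C(F)F`. As drawn, from left to right, this step is a Claisen-type [3,3]-sigmatropic rearrangement of an allyl vinyl or allyl aryl ether, sulfide or amine. Reading the drawn structures around that ring, C4-C2 forms and O5-C7 breaks. C1-O5 rises to a double bond, and C7-C9 rises to a double bond. C4-C1 drops to a single bond, and C9-C2 drops to a single bond. C1 keeps its methyl group and C7 keeps its difluoromethyl group. How high does the saddle point of this ring stand? What becomes of that height when the bare electronic energy gives way to other kinds of energy? From which minimum is the height taken, and where does the step end?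

Barriers are counted from the reactant at its lowest located minimum; unless something else is named they are given in electronic energy, in the gas phase, at ωB97M-V/def2-TZVP//B3LYP-D3(BJ)/def2-SVP. For this rearrangement the calculation finds a barrier of 30.5 kcal/mol in electronic energy above the reactant at its lowest located minimum at ωB97M-V/def2-TZVP//B3LYP-D3(BJ)/def2-SVP in the gas phase. Zero-point energy is the next term, and with it the step has a barrier of 29.3 kcal/mol in electronic energy with zero-point energy above the reactant at its lowest located minimum at ωB97M-V/def2-TZVP//B3LYP-D3(BJ)/def2-SVP in the gas phase. Going from electronic energy to electronic energy with zero-point energy at B3LYP-D3(BJ)/def2-SVP in the gas phase lowers the barrier, counted from the reactant at its lowest located minimum, by 1.2 kcal/mol. Enthalpy comes next, with a barrier of 28.9 kcal/mol in enthalpy above the reactant at its lowest located minimum at ωB97M-V/def2-TZVP//B3LYP-D3(BJ)/def2-SVP in the gas phase. Going from electronic energy to enthalpy at B3LYP-D3(BJ)/def2-SVP in the gas phase lowers the barrier, counted from the reactant at its lowest located minimum, by 1.5 kcal/mol.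

The free energy of activation is the difference in Gibbs free energy between the saddle point and the starting minimum, the quantity that enters the rate constant in transition state theory. Here the step has a barrier of 30.0 kcal/mol in free energy (harmonic, 1 atm) above the reactant at its lowest located minimum at ωB97M-V/def2-TZVP//B3LYP-D3(BJ)/def2-SVP in the gas phase. Going from electronic energy to free energy (harmonic, 1 atm) at B3LYP-D3(BJ)/def2-SVP in the gas phase moves the barrier, counted from the reactant at its lowest located minimum, by 0.5 kcal/mol, which counts as about the same. A further choice concerns the low modes, and the saddle point then stands at a barrier of 29.7 kcal/mol in free energy (low modes after Grimme, 1 atm) above the reactant at its lowest located minimum at ωB97M-V/def2-TZVP//B3LYP-D3(BJ)/def2-SVP in the gas phase. The standard state is the last choice, and the step then has a barrier of 30.0 kcal/mol in free energy (harmonic, 1 M) above the reactant at its lowest located minimum at ωB97M-V/def2-TZVP//B3LYP-D3(BJ)/def2-SVP in the gas phase and a barrier of 29.7 kcal/mol in free energy (low modes after Grimme, 1 M) above the reactant at its lowest located minimum at ωB97M-V/def2-TZVP//B3LYP-D3(BJ)/def2-SVP in the gas phase.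

Only one molecule reacts, so the question of the zero is which minimum of that molecule is meant. A second count gives the step a barrier of 28.1 kcal/mol in electronic energy above the minimum at the reactant end of the path at ωB97M-V/def2-TZVP//B3LYP-D3(BJ)/def2-SVP in the gas phase.

The ring opens into a chain with a ketone at C1 and a carbon-carbon double bond between C7 and C9. The step has a reaction energy of -22.2 kcal/mol in electronic energy between the minima at the two ends of the path at ωB97M-V/def2-TZVP//B3LYP-D3(BJ)/def2-SVP in the gas phase. The step shows a reaction energy of -21.9 kcal/mol in electronic energy between the minima at the two ends of the path at B3LYP-D3(BJ)/def2-SVP in the gas phase.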